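Start with what the drawing allows anyone to say. In `C[C:3]1=[N+:6]([O-:4])CCC1` the ring holds five atoms, N6 and four carbons. C3 carries a methyl group and is double-bonded to N6, and N6, with a formal positive charge, carries O4, with a formal negative charge. In `C[C:8]#[C:9]c1ccco1` a triple bond joins C8 and C9. C8 carries a methyl group, and C9 carries a furan ring, attached through the furan carbon next to the ring oxygen.

The chain C3, N6, O4 has two different ends, and the triple bond has two different ends as well. C3 and O4 each take one carbon of the triple bond, and that can be done in two ways. On path 2, C3-C9 forms and O4-C8 forms:

`C[C:3]1=[N+:6]([O-:4])CCC1.C[C:8]#[C:9]c1ccco1>>C[C@@:3]12CCC[N:6]1[O:4][C:8](C)=[C:9]2c1ccco1`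

The carbon bearing the furan ring then stands on C3, and the carbon bearing the methyl group stands on O4, giving `C[C:8]1=[C:9](c2ccco2)[C@:3]2(C)CCC[N:6]2[O:4]1`. On path 1 the pairing is crossed, as C3-C8 forms and O4-C9 forms:

`C[C:3]1=[N+:6]([O-:4])CCC1.C[C:8]#[C:9]c1ccco1>>C[C@@:3]12CCC[N:6]1[O:4][C:9](c1ccco1)=[C:8]2C`

Here the furan ring ends up on the carbon attached to O4, in `C[C:8]1=[C:9](c2ccco2)[O:4][N:6]2CCC[C@@:3]12C`. Each path makes two bonds. On each, C3-N6 drops to a single bond, and the triple bond between C8 and C9 ends as a double bond. At the transition state of each path the reacting atoms form a ring of five atoms.

The drawing stops there, and a careful reader has to ask for what it cannot supply. How far has each new bond come at the saddle point? How high is that saddle point on each path, counted from the same zero? And do the two saddle points differ in any measure beyond their height?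

Progress needs a yardstick: by bond order is meant the Wiberg bond order in the IAO basis, at B3LYP-D3(BJ)/def2-SVP. What does path 2 show? C3-C9 has covered 30% of the way to its product bond order at the transition state of path 2, and O4-C8 has covered 33% of the way to its product bond order. The same question goes to path 1. C3-C8 has covered 34% of the way to its product bond order at the transition state of path 1, and O4-C9 has covered 30% of the way to its product bond order.

Now for the heights. Unless the sentence names something else, read every energy as electronic energy at ωB97M-V/def2-TZVP on geometries from B3LYP-D3(BJ)/def2-SVP in the gas phase and every barrier as measured from the separated molecules. What separates the two saddle points on that scale? Going from path 2 to path 1 raises the barrier in electronic energy above the separated molecules at ωB97M-V/def2-TZVP//B3LYP-D3(BJ)/def2-SVP in the gas phase by 4.8 kcal/mol, from 11.6 kcal/mol to 16.4 kcal/mol. With both figures in hand, the calculation's verdict can stand: path 2 is favoured over path 1, of the paths computed.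

A gap in height says nothing yet about the structures, so each measure has to be tested in turn. Do the two paths differ in how far their forming bonds have travelled, or in how evenly those bonds share the work? The two paths are about the same in the mean share of their change in bond order that the two forming bonds have made and the synchronicity, all at the transition state. Where do the two saddle points stand between the starting molecules and the products? The transition state is early in both paths. Do the two progress figures for path 2 mark a real difference between its new bonds? At the transition state of path 2, O4-C8 and C3-C9 are about equally far along.

What about the far end of each path, once the ring is closed? The reaction energy in electronic energy between the separate, relaxed molecules of the two sides at ωB97M-V/def2-TZVP//B3LYP-D3(BJ)/def2-SVP in the gas phase on path 1, -46.2 kcal/mol, is higher than that on path 2, -50.4 kcal/mol.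

One check remains, a second reading of the same two saddle points from the method that supplied their geometries: the barrier in electronic energy above the separated molecules at B3LYP-D3(BJ)/def2-SVP in the gas phase on path 2, 6.9 kcal/mol, is lower than that on path 1, 12.4 kcal/mol.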